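What can anyone claim before a single calculation? Only what the drawing shows, so start there. The exo path, as drawn, is `C/[CH:2]=[CH:7]/[CH:5]=[CH:8]/C.CC/[CH:6]=[N:4]/C>>CC[C@@H:6]1[C@@H:2](C)[CH:7]=[CH:5][C@@H:8](C)[N:4]1C`. Take the diene `C/[CH:2]=[CH:7]/[CH:5]=[CH:8]/C`: a methyl group sits on each of its end carbons, C2 and C8, and these two carbons are the ones that react. Its partner, the imine `CC/[CH:6]=[N:4]/C`, has an ethyl group on C6 and a methyl group on N4. Which bonds must change? C2-C6 forms and C8-N4 forms. C7-C5 rises to a double bond, while C2-C7 and C5-C8 drop to single bonds and C6-N4 drops to a single bond. The product ring holds six atoms.

Is there then anything left to choose between? The same bonds form on both paths, from the same two molecules. What differs is the name, with the ethyl group as the reference group, and the product that is drawn: exo leads to `CC[C@@H]1[C@@H](C)C=C[C@@H](C)N1C`, endo to `CC[C@@H]1[C@H](C)C=C[C@H](C)N1C`.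

What might one expect from the structures alone? The forecaster reasoned that the imine had no conjugating acceptor to help the endo arrangement. The forecaster argued that placing the ethyl group endo would cost more than placing the nitrogen methyl endo. It thought that the nitrogen lone pair would add a small repulsion on the endo path. The forecaster expected that the exo transition state would lie below the endo one, and it guessed a size for the gap.

Unless something else is named, barriers are counted from the separated molecules and given in electronic energy, in the gas phase, at ωB97M-V/def2-TZVP//B3LYP-D3(BJ)/def2-SVP. The blind forecast that the exo path would have the lower barrier holds: the barrier in electronic energy above the separated molecules at ωB97M-V/def2-TZVP//B3LYP-D3(BJ)/def2-SVP in the gas phase on the exo path, 24.0 kcal/mol, is lower than that on the endo path, 26.6 kcal/mol. As for the size of the gap, the blind forecast of 1.5 kcal/mol for the gap by which the exo path would lie below the other, both barriers taken in electronic energy above the separated molecules at ωB97M-V/def2-TZVP//B3LYP-D3(BJ)/def2-SVP in the gas phase, came out 1.1 kcal/mol too small, which counts as a hit.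

Those are two barriers from one common zero, and a sceptic wants the comparison stated plainly. The exo path is favoured over the endo path, of the paths computed, and the barrier in electronic energy above the separated molecules at ωB97M-V/def2-TZVP//B3LYP-D3(BJ)/def2-SVP in the gas phase of the exo path lies 2.6 kcal/mol below that of the endo path.

Does a gap between barriers simply mirror a gap between products? The reaction energy in electronic energy between the separate, relaxed molecules of the two sides at ωB97M-V/def2-TZVP//B3LYP-D3(BJ)/def2-SVP in the gas phase on the endo path, -28.2 kcal/mol, and that on the exo path, -29.1 kcal/mol, are about the same.

Then the answer has to be sought at the transition states themselves, and the terms need fixing before anyone speaks of them: bond orders are Wiberg bond orders in the IAO basis and charges are IAO charges, at B3LYP-D3(BJ)/def2-SVP. Where on the path do these structures stand? The transition state is central in both paths. How far have they come, and how do the diene's end carbons look? The two paths are about the same in the mean share of their change in bond order that the two forming bonds have made, the charge on C2 and the charge on C8, all at the transition state.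

What, then, differs? One question is how evenly the two new bonds share the work. In the optimised structures, the synchronicity at the endo transition state, 0.99, is larger than that at the exo transition state, 0.90. At the endo transition state, C8-N4 and C2-C6 are about equally far along.

Another question concerns the two reacting atoms of the imine. The calculation has this for the carbon: the charge on C6 at the exo transition state, 0.00 e, is more negative than that at the endo transition state, 0.03 e. For the nitrogen, the charge on N4 at the endo transition state, -0.29 e, is more negative than that at the exo transition state, -0.26 e.

One check remains, since a single set of energies deserves some suspicion: what do the barriers look like at the level that produced the geometries? The barrier in electronic energy above the separated molecules at B3LYP-D3(BJ)/def2-SVP in the gas phase on the endo path, 21.1 kcal/mol, is higher than that on the exo path, 18.8 kcal/mol.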